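Student: This ring opens to a chain, but how far has the ring bond stretched at the top of the path, and how high is that top?

Tutor: Which bond gives way, and what do the bonds around it do at the top of the climb? Let us read the drawing from left to right: `C[C@H:7]1[CH2:9][C:3](c2ccc([N+](=O)[O-])cc2)=[N:2]1>>C/[CH:7]=[N:2]\[C:3](c1ccc([N+](=O)[O-])cc1)=[CH2:9]`

On the left stands a ring of four atoms: N2, C3, C9 and C7. N2 and C3 share the double bond of the ring. C3 carries an aryl ring with a nitro group on it, C9 is a methylene carbon, and C7 carries a methyl group and one hydrogen. On the right the ring is gone: C7, still with its methyl group, is doubly bonded to N2, N2 is singly bonded to C3, and C3, still with its aryl ring, is doubly bonded to C9.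

As drawn, from left to right, this step is a four-electron ring opening of a 1-azetine.

Now compare the two sides bond by bond. C9-C7 breaks. C3-N2 drops to a single bond. N2-C7 rises to a double bond. C9-C3 rises to a double bond. All four of these bonds belong to the ring.

That leaves some open questions. How long is C9-C7 at the transition state? Do the three other bonds keep pace with it? Where between ring and chain does the transition state lie, and does the change come in separate stages?

For the breaking bond, the calculation has C9-C7 at 1.56 Å at the reactant end of the path and C9-C7 at 2.16 Å at the transition state.

To go beyond lengths, take this convention: by bond order is meant the Wiberg bond order in the IAO basis, by charge the IAO charge, at B3LYP-D3(BJ)/def2-SVP. Bond by bond, the breaking one shows C9-C7 with a bond order of 0.54 at the transition state, and C9-C7 has made 48% of its change in bond order. Its three partners in the change stand at C9-C3 with a bond order of 1.32, N2-C7 with a bond order of 1.36 and C3-N2 with a bond order of 1.49.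

Where does that place the structure on the path? The transition state is central, and the path runs in one stage.

Which end of the breaking bond takes up charge? One end shows -0.30 e on C9 at the reactant end of the path, then -0.36 e on C9 at the transition state. The other end shows 0.03 e on C7 at the reactant end of the path, then 0.08 e on C7 at the transition state.

Now for the height you asked about. Energies are given in electronic energy at ωB97M-V/def2-TZVP//B3LYP-D3(BJ)/def2-SVP in the gas phase, unless something else is named, and a barrier is counted from the reactant at its lowest located minimum. The climb comes out as a 41.5 kcal/mol barrier in electronic energy above the reactant at its lowest located minimum at ωB97M-V/def2-TZVP//B3LYP-D3(BJ)/def2-SVP in the gas phase.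

And where does the step end? It closes with a 0.9 kcal/mol reaction energy in electronic energy between the separate, relaxed molecules of the two sides at ωB97M-V/def2-TZVP//B3LYP-D3(BJ)/def2-SVP in the gas phase.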